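Reading the drawing first, `CC/[N:9]=[C:4](\C)[N:5](C)[C:3](=O)COC(C)=O>>CC[N:9](/[C:4](C)=[N:5]/C)[C:3](=O)COC(C)=O`, here is what sits at the reacting atoms: C3 is a carbonyl carbon whose other neighbour is a methylene group carrying an acetate through its oxygen, C4 has a methyl group, N5 has a methyl group, and N9 has an ethyl group. As drawn, from left to right, this step is a 1,3-shift of an acyl group between the two nitrogens of an amidine. The reactant is an amidine with an acyl group on one nitrogen. N5 is its three-connected nitrogen, bonded to C4, to C3 and to its methyl group, while N9 is two-connected and joined to C4 by the double bond. C3-N9 forms and C3-N5 breaks, so C3 passes from N5 to N9. N5-C4 rises to a double bond and C4-N9 drops to a single bond. The product is an isomer of the reactant and again an amidine, now with the acyl group on the nitrogen bearing the ethyl group. All barriers rest on electronic energies from B3LYP-D3(BJ)/def2-SVP; barriers are heights above the reactant at its lowest located minimum; every structure stays as optimised in the gas phase; a solvent model changes the energy alone. For this step a barrier of 26.5 kcal/mol in the gas phase stands beside one of 22.8 kcal/mol in a conductor-like polarizable continuum model of acetonitrile, a shift of -3.7 kcal/mol with the change of medium. In the class as counted, 86 steps, eight of ten shifts lie from -3.8 kcal/mol to -0.8 kcal/mol, around a median of -2.1 kcal/mol; this step, itself counted, lies within that span. When a further step of the class is taken up, the class's rule gives that step's barrier in the conductor-like model of acetonitrile as the one in the gas phase less 2.1 kcal/mol; the margin on that is 1.7 kcal/mol (so far does the span reach from its median); that margin is on the change of medium alone; with 1.7 kcal/mol of margin on 2.1 kcal/mol, eight cases of ten share the sign of the shift, while its size runs from -3.8 kcal/mol to -0.8 kcal/mol. On the present step 26.5 kcal/mol less 2.1 kcal/mol comes out at 24.4 kcal/mol; the calculation in the conductor-like model of acetonitrile gives 22.8 kcal/mol, a distance of 1.6 kcal/mol, inside the margin; had nothing been taken off, 3.7 kcal/mol would lie between the two.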